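`O=[C:1]([CH3:9])[CH2:5][CH:4]=[O:6]`

Three bonds change hands as drawn in this fragmentation: O6-H9 forms, C9-H9 breaks, and C1-C5 breaks. The whole step is `O=[C:1]([CH3:9])[CH2:5][CH:4]=[O:6]>>O=[C:1]=[CH2:9].[OH:6][CH:4]=[CH2:5]`. In the reactant `[CH3:9][C:1](=O)[CH2:5][CH:4]=[O:6]` the ketone carbon C1 carries the methyl carbon C9 on one side and the methylene carbon C5 on the other, and C5 is joined to the aldehyde carbon C4, whose oxygen is O6. Hydrogen H9 leaves C9 and arrives at O6. The chain is cut at C1-C5, which breaks to give two fragments, `[CH2:9]=[C:1]=O` and `[CH2:5]=[CH:4][OH:6]`. Within these fragments C9-C1 rises to a double bond, C5-C4 rises to a double bond, and C4-O6 drops to a single bond. At the saddle point the reacting atoms H9, C9, C1, C5, C4 and O6 form a ring of six atoms.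

The saddle point and the minima on both sides of it were optimised at B3LYP-D3(BJ)/def2-SVP, and every other level discussed below is a single point on those structures. Two questions are then open for this case. How high is the barrier at the level of the optimisation? By how much does that number move when the level is changed?

On conventions, energies are given in electronic energy at B3LYP-D3(BJ)/def2-SVP in the gas phase, unless something else is named, and a barrier is counted from the minimum at the reactant end of the path. For the climb to the six-membered saddle point the calculation gives a barrier of 51.1 kcal/mol in electronic energy above the minimum at the reactant end of the path at B3LYP-D3(BJ)/def2-SVP in the gas phase. For the energy difference across the step it gives a reaction energy of 33.2 kcal/mol in electronic energy between the minima at the two ends of the path at B3LYP-D3(BJ)/def2-SVP in the gas phase.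

The same functional and basis set with the dispersion term removed come next. Here the calculation gives a barrier of 51.9 kcal/mol in electronic energy above the minimum at the reactant end of the path at B3LYP/def2-SVP//B3LYP-D3(BJ)/def2-SVP in the gas phase. Against the reference, going from B3LYP-D3(BJ)/def2-SVP to B3LYP/def2-SVP//B3LYP-D3(BJ)/def2-SVP, in electronic energy in the gas phase, moves the barrier, counted from the minimum at the reactant end of the path, by 0.9 kcal/mol, which counts as about the same. The calculation also yields a reaction energy of 31.8 kcal/mol in electronic energy between the minima at the two ends of the path at B3LYP/def2-SVP//B3LYP-D3(BJ)/def2-SVP in the gas phase.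

The remaining level changes both the functional and the basis set. For the fragmentation it gives a barrier of 55.7 kcal/mol in electronic energy above the minimum at the reactant end of the path at ωB97M-V/def2-TZVP//B3LYP-D3(BJ)/def2-SVP in the gas phase, and alongside it a reaction energy of 31.6 kcal/mol in electronic energy between the minima at the two ends of the path at ωB97M-V/def2-TZVP//B3LYP-D3(BJ)/def2-SVP in the gas phase. As for the displacement of the barrier in this one case, going from B3LYP-D3(BJ)/def2-SVP to ωB97M-V/def2-TZVP//B3LYP-D3(BJ)/def2-SVP, in electronic energy in the gas phase, raises the barrier, counted from the minimum at the reactant end of the path, by 4.7 kcal/mol.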